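A: `C[C@:12]12C[C@H:5]1[C:1](=O)[O:6]2`, and then `N[C:11]1=[N:7][C:13](N)=[CH:8][CH2:3]1`. These are the two starting structures, and they share no atom.

B: Take the first reaction's molecule. What is it?

A: A bicycle. A three-membered carbon ring is fused to a four-membered lactone ring. C12 and C5 are the atoms common to both rings. C12 carries a methyl group and the ring oxygen O6. C5 carries one hydrogen and the carbonyl carbon C1. C1 is bonded to O6 and to a carbonyl oxygen outside the ring. An unlabelled methylene group completes the carbon ring.

B: Where does it go?

A: `C[C@:12]12C[C@H:5]1[C:1](=O)[O:6]2>>C[C:12]1=[CH:5]C1.O=[C:1]=[O:6]`. C5-C1 breaks and C12-O6 breaks. C12-C5 rises to a double bond, and C1-O6 rises to a double bond.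

B: The lactone ring is cut at two opposite edges, then. What is left?

A: C1 and O6 depart with the carbonyl oxygen as carbon dioxide, `O=[C:1]=[O:6]`. The carbon ring stays, methyl group included, as a methylcyclopropene, `C[C:12]1=[CH:5]C1`. At the transition state the reacting atoms C12, C5, C1 and O6 form a ring of four atoms.

B: Does any hydrogen move?

A: None is drawn in a new place. C5 keeps its one hydrogen.

B: Now the second reaction's molecule.

A: One five-membered ring, with one nitrogen in it and two amino groups on it. Going round: C11, N7, C13, C8, C3, and back to C11. C11 bears an amino group and is drawn with a double bond to N7. C13 bears the other amino group and is drawn with a double bond to C8. C3 is a methylene group between C8 and C11.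

B: What changes?

A: `N[C:11]1=[N:7][C:13](N)=[CH:8][CH2:3]1>>N/[C:13](=[N:7]/[C-:11]=[NH2+])[CH:8]=[CH2:3]`. C3-C11 breaks, and the ring opens to a chain. C3-C8 rises to a double bond, C13-C8 drops to a single bond, C13-N7 rises to a double bond, and C11-N7 drops to a single bond.

B: What stands at the end that was absent at the start?

A: A vinyl group, made of C8 and the terminal methylene C3. C13 now holds its amino group, a double bond to N7 and that vinyl group. C11 has two neighbours, N7 and its own nitrogen. C11 is drawn with a formal negative charge, and its nitrogen with a formal positive charge and a double bond to C11. That nitrogen keeps its two hydrogens, and C3 keeps its two.

B: Where are the two reactions alike, read off the drawings alone?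

A: Each starts from one cyclic molecule. Each cuts a ring bond between two carbons, and in each a single bond next to the cut becomes a double bond.

B: And where are they unlike?

A: In many places. One ring system holds oxygen, the other nitrogen. One is a fused bicycle, the other a single ring. The first reaction breaks two bonds, the second reaction one. The first reaction's products are drawn uncharged, while the second reaction's product bears two formal charges. In the counting used for this comparison, the first reaction turns one molecule into two, the second reaction one into one; in neither is a hydrogen among the atoms whose bonds form or break.

B: How high is each barrier, and by which convention?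

A: All barriers here stand at ωB97M-V/def2-TZVP on geometries from B3LYP-D3(BJ)/def2-SVP in the gas phase; each barrier is counted from the minimum at the reactant end of the path. Temperature 298.15 K; zero-point and thermal terms from the frequencies at B3LYP-D3(BJ)/def2-SVP. The first reaction's barrier in kcal/mol: electronic energy 49.8; with zero-point energy 46.4; enthalpy 47.1; free energy (harmonic, 1 atm) 45.4; free energy (low modes after Grimme, 1 M) 45.6. For the second reaction, in kcal/mol: 50.5 in electronic energy, 48.7 with zero-point energy, 48.7 as an enthalpy, 48.6 as a free energy (harmonic, 1 atm), 48.6 as a free energy (low modes after Grimme, 1 M).

B: What does zero-point energy do to each barrier?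

A: In the calculation, zero-point energy shifts the first reaction's barrier by -3.4 kcal/mol and the second reaction's by -1.8 kcal/mol; 1.6 kcal/mol lies between the two steps, and the lower one is the first reaction's.

B: And the next step that separates the two series?

A: There from enthalpy to free energy (harmonic, 1 atm) the second reaction's barrier shifts by -0.1 kcal/mol and the first reaction's by -1.7 kcal/mol; 1.6 kcal/mol lies between the two steps, and the higher one is the second reaction's.

B: Where do these zero-point steps stand among other computed reactions of each kind?

A: Among the 1,588 computed reactions in which one molecule ends as more the zero-point step has a median of -4.2 kcal/mol and its first and last tenth at -6.1 kcal/mol and -2.3 kcal/mol: the first reaction's, -3.4 kcal/mol, lies between these two tenths. Among the 5,363 computed reactions in which one molecule stays one the zero-point step has a median of -2.2 kcal/mol and its first and last tenth at -3.9 kcal/mol and -0.9 kcal/mol: the second reaction's, -1.8 kcal/mol, lies between these two tenths.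

B: The last entry of each series changes the standard state. What does that do?

A: From 1 atm to 1 M neither free-energy barrier moves: in each reaction one species becomes one saddle point.

B: Where do the two barriers stand against each other at the two ends of the series?

A: Side by side, in electronic energy the two barriers lie within 1.0 kcal/mol of each other; in free energy (low modes after Grimme, 1 M) the second reaction's is the higher by 3.0 kcal/mol.

B: How often does a pair of this kind show that ordering of the zero-point steps?

A: On that count, the zero-point step is the lower for the reaction whose molecule ends as more, as in 66 of 100 pairs of this kind.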